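Question: how high is the barrier of the step below, and how does that figure depend on what is quoted?

The reaction as drawn is `CO[C:10]1=[C:5](C)[C@@H:6]2[O:1][C:8](=O)[C@@:3]1(F)[CH:9]=[CH:4]2>>O=[C:8]=[O:1].CO[c:10]1[c:3](F)[cH:9][cH:4][cH:6][c:5]1C`. C3 bears the fluorine, and its neighbours are the carbonyl carbon C8, the methoxy-bearing C10 and the alkene carbon C9. C6 bears a hydrogen, and its neighbours are the ring oxygen O1, the methyl-bearing C5 and the alkene carbon C4. C8 and O1 form a two-atom bridge between C3 and C6. C3-C8 and C6-O1 break, O1-C8 rises to a double bond, and the bridge leaves as carbon dioxide. The six remaining carbons make up a benzene ring with the methoxy group on C10, the methyl group on C5 and the fluorine on C3. As drawn, from left to right, this step is a retro-Diels-Alder loss of carbon dioxide from the bicyclic adduct of a 2-pyrone and an alkyne.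

The forecaster reasoned that the step would gain on both sides: a benzene ring in one product and a second strong carbon-oxygen double bond in the other. The forecaster expected the release of the bridge to add to that gain. The forecaster reasoned that the new ring would already begin to develop at the saddle point. It argued that C3-C8 and C6-O1 would both be weak bonds. The forecaster concluded with one figure for the barrier and one for the reaction energy.

A figure needs a convention. The level is ωB97M-V/def2-TZVP//B3LYP-D3(BJ)/def2-SVP in the gas phase and the energies are given in electronic energy, unless something else is named; a barrier is counted from the minimum at the reactant end of the path. The climb to the saddle point is a 17.1 kcal/mol barrier in electronic energy above the minimum at the reactant end of the path at ωB97M-V/def2-TZVP//B3LYP-D3(BJ)/def2-SVP in the gas phase. The blind forecast of 24.0 kcal/mol for the barrier in electronic energy above the minimum at the reactant end of the path at ωB97M-V/def2-TZVP//B3LYP-D3(BJ)/def2-SVP in the gas phase lies 6.9 kcal/mol over the calculated value.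

Other kinds of energy come next. With zero-point energy the calculation has a 15.5 kcal/mol barrier in electronic energy with zero-point energy above the minimum at the reactant end of the path at ωB97M-V/def2-TZVP//B3LYP-D3(BJ)/def2-SVP in the gas phase. The enthalpy comes to a 15.7 kcal/mol barrier in enthalpy above the minimum at the reactant end of the path at ωB97M-V/def2-TZVP//B3LYP-D3(BJ)/def2-SVP in the gas phase. What enters the rate constant is the gap between the saddle point and the reactant minimum once heat and entropy terms are counted. The harmonic treatment gives a 14.7 kcal/mol barrier in free energy (harmonic, 1 atm) above the minimum at the reactant end of the path at ωB97M-V/def2-TZVP//B3LYP-D3(BJ)/def2-SVP in the gas phase. Low modes after Grimme give a 15.3 kcal/mol barrier in free energy (low modes after Grimme, 1 atm) above the minimum at the reactant end of the path at ωB97M-V/def2-TZVP//B3LYP-D3(BJ)/def2-SVP in the gas phase. For the other standard state, the harmonic treatment yields a 14.7 kcal/mol barrier in free energy (harmonic, 1 M) above the minimum at the reactant end of the path at ωB97M-V/def2-TZVP//B3LYP-D3(BJ)/def2-SVP in the gas phase. The low-mode treatment there yields a 15.3 kcal/mol barrier in free energy (low modes after Grimme, 1 M) above the minimum at the reactant end of the path at ωB97M-V/def2-TZVP//B3LYP-D3(BJ)/def2-SVP in the gas phase.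

The choice of functional and basis set is the next question. On the geometries optimised at B3LYP-D3(BJ)/def2-SVP, the saddle point's and those of the minima on both sides, the barrier in electronic energy above the minimum at the reactant end of the path in the gas phase comes to 11.6 kcal/mol at B3LYP-D3(BJ)/def2-SVP, 11.5 kcal/mol at B3LYP/6-31G(d), 17.5 kcal/mol at M06-2X/6-311+G(d,p), 17.9 kcal/mol at M06-2X/6-31G(d) and 17.1 kcal/mol at ωB97M-V/def2-TZVP. Taken one at a time, going from B3LYP-D3(BJ)/def2-SVP to B3LYP/6-31G(d)//B3LYP-D3(BJ)/def2-SVP, in electronic energy in the gas phase, moves the barrier, counted from the minimum at the reactant end of the path, by 0.1 kcal/mol, which counts as about the same. Going from B3LYP-D3(BJ)/def2-SVP to M06-2X/6-311+G(d,p)//B3LYP-D3(BJ)/def2-SVP, in electronic energy in the gas phase, raises the barrier, counted from the minimum at the reactant end of the path, by 5.9 kcal/mol. Likewise, going from B3LYP-D3(BJ)/def2-SVP to M06-2X/6-31G(d)//B3LYP-D3(BJ)/def2-SVP, in electronic energy in the gas phase, raises the barrier, counted from the minimum at the reactant end of the path, by 6.3 kcal/mol.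

Continuum solvent models come last. Going from the gas phase to a conductor-like polarizable continuum model of acetonitrile at B3LYP-D3(BJ)/def2-SVP, in electronic energy, lowers the barrier, counted from the minimum at the reactant end of the path, by 1.1 kcal/mol. Going from the gas phase to the SMD (solvation model based on density) continuum model of acetonitrile at B3LYP-D3(BJ)/def2-SVP, in electronic energy, moves the barrier, counted from the minimum at the reactant end of the path, by 0.8 kcal/mol, which counts as about the same. Going from the gas phase to a conductor-like polarizable continuum model of toluene at B3LYP-D3(BJ)/def2-SVP, in electronic energy, moves the barrier, counted from the minimum at the reactant end of the path, by 0.6 kcal/mol, which counts as about the same. Going from the gas phase to the SMD (solvation model based on density) continuum model of toluene at B3LYP-D3(BJ)/def2-SVP, in electronic energy, moves the barrier, counted from the minimum at the reactant end of the path, by 0.4 kcal/mol, which counts as about the same.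

There remains where the step leads. The step ends with a -49.5 kcal/mol reaction energy in electronic energy between the minima at the two ends of the path at ωB97M-V/def2-TZVP//B3LYP-D3(BJ)/def2-SVP in the gas phase. The geometry's own level has a -55.6 kcal/mol reaction energy in electronic energy between the minima at the two ends of the path at B3LYP-D3(BJ)/def2-SVP in the gas phase. The blind forecast of -42.0 kcal/mol for the reaction energy in electronic energy between the minima at the two ends of the path at ωB97M-V/def2-TZVP//B3LYP-D3(BJ)/def2-SVP in the gas phase lies 7.5 kcal/mol over the calculated value.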